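`CC(C)O[C@@H:5]([O:4][CH:8]=[CH2:1])[CH:2]=[CH2:9]`

What happens to this rearrangement when the group on C5 is an isopropoxy group in one reactant and a 4-pyridyl ring in the other?

Let us begin with the drawings: `CC(C)O[C@@H:5]([O:4][CH:8]=[CH2:1])[CH:2]=[CH2:9]` for the isopropoxy member and `c1cc([C@@H:5]([O:4][CH:8]=[CH2:1])[CH:2]=[CH2:9])ccn1` for the 4-pyridyl member. In both, O4 carries the vinyl unit made of C8 and C1, and C5 carries O4, a hydrogen and the vinyl unit made of C2 and C9. The varied group is the fourth substituent on C5. That carbon belongs to the reacting ring itself, and it loses a bond: O4-C5 breaks and C1-C9 forms. C8-O4 rises to a double bond, and so does C5-C2, while C8-C1 and C2-C9 drop to single bonds. The isopropoxy member puts an oxygen directly on C5, and the 4-pyridyl member puts a ring carbon there. In both members the six reacting atoms form a boat-shaped ring at the transition state.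

The forecaster pictured C5 taking on partial positive character as the carbon-oxygen bond lengthened. A group able to feed electron density into C5 would then stabilise the transition state directly. The forecaster argued that the isopropoxy oxygen would do this with a lone pair. The forecaster judged that the 4-pyridyl ring would give only limited relief, because its nitrogen would pull density away. The forecaster concluded that the isopropoxy member would have the clearly lower barrier, and it guessed a size for the gap.

Unless something else is named, an energy here is an electronic energy at ωB97M-V/def2-TZVP on geometries from B3LYP-D3(BJ)/def2-SVP in the gas phase, and a barrier is counted from the reactant at its lowest located minimum. The blind forecast that the isopropoxy member would have the lower barrier holds: the barrier in electronic energy above the reactant at its lowest located minimum at ωB97M-V/def2-TZVP//B3LYP-D3(BJ)/def2-SVP in the gas phase for the 4-pyridyl member, 35.8 kcal/mol, is higher than that for the isopropoxy member, 31.3 kcal/mol. As for the size of the difference, the blind forecast of 4.0 kcal/mol for the gap by which the isopropoxy member would lie below the other, both barriers taken in electronic energy above the reactant at its lowest located minimum at ωB97M-V/def2-TZVP//B3LYP-D3(BJ)/def2-SVP in the gas phase, came out 0.5 kcal/mol too small, which counts as a hit. In the calculation, the barrier in electronic energy above the reactant at its lowest located minimum at ωB97M-V/def2-TZVP//B3LYP-D3(BJ)/def2-SVP in the gas phase of the isopropoxy member lies 4.5 kcal/mol below that of the 4-pyridyl member.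

Now we can look inside the two transition states, one bond at a time. The bond orders are of Wiberg's kind, in the IAO basis and the charges are IAO charges, at B3LYP-D3(BJ)/def2-SVP. The varied group sits on C5. The bond to ask about is O4-C5, the one that ends on that carbon. O4-C5 at the transition state of the 4-pyridyl member, 2.01 Å, is shorter than that bond at the transition state of the isopropoxy member, 2.10 Å. Then comes the bond on the opposite side of the ring, C1-C9. The two members are about the same in the C1-C9 distance and the charge on C9, all at the transition state. How do the two bonds stand against each other within each member? At the transition state of the isopropoxy member, O4-C5 is further along than C1-C9, and at the transition state of the 4-pyridyl member, C1-C9 is less advanced than O4-C5. And where does each saddle point sit along its path? The transition state is central in both members.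

Now the charges, with the two members as the contrast. On the carbon that bears the varied group, the charge on C5 at the transition state of the 4-pyridyl member, 0.01 e, is more negative than that at the transition state of the isopropoxy member, 0.21 e. At the other end of the breaking bond, the charge on O4 at the transition state of the 4-pyridyl member, -0.44 e, is more positive than that at the transition state of the isopropoxy member, -0.50 e. And at the terminal vinyl carbon, the charge on C1 at the transition state of the isopropoxy member, -0.37 e, is more negative than that at the transition state of the 4-pyridyl member, -0.33 e.

The step ends at the aldehydes `CC(C)O/[CH:5]=[CH:2]/[CH2:9][CH2:1][CH:8]=[O:4]` and `[O:4]=[CH:8][CH2:1][CH2:9]/[CH:2]=[CH:5]/c1ccncc1`, each with a double bond between C5 and C2. The reaction energy in electronic energy between the separate, relaxed molecules of the two sides at ωB97M-V/def2-TZVP//B3LYP-D3(BJ)/def2-SVP in the gas phase for the 4-pyridyl member, -19.8 kcal/mol, is lower than that for the isopropoxy member, -16.3 kcal/mol.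

Does the O4-C5 distance at the transition state go along with the barrier here?

In this pair the lower barrier in electronic energy above the reactant at its lowest located minimum at ωB97M-V/def2-TZVP//B3LYP-D3(BJ)/def2-SVP in the gas phase goes with the longer O4-C5 distance at the transition state.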